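The bonds to be made and broken carry their atom labels in `C[C@@H:1](O)C[C:6](N)=[O:3]>>C[C@@:1]1(O)C[C@@:6]1(N)[OH:3]`. A class here gathers steps in which the same bonds change; in this step a carbon-carbon bond forms, a hydrogen-oxygen bond forms, a carbon-hydrogen bond breaks and a carbon-oxygen double bond becomes a single bond; its fellow members are steps that start from one molecule, from two public data sets, recomputed here. Of a structure only the changing bonds, and which of them have an atom in common, decide on membership; 10 non-hydrogen atoms is the largest member's size. The reactant is an open-chain primary amide with four carbon atoms in its chain. C6 is the carbonyl carbon of the amide: it is joined to O3 by a double bond and carries an amino group and the methylene group of the chain. C1 stands on the other side of that methylene group, so C1 and C6 are separated by one carbon atom. C1 is a stereocentre and carries a methyl group, a hydroxyl group and H1 besides the methylene group. Two bonds form and one breaks: C1-C6 forms between the two carbons on either side of the methylene group, O3-H1 forms at the carbonyl oxygen, and C1-H1 breaks. C6-O3 drops to a single bond. At the saddle point C1, C6, O3 and H1 form a ring of four atoms. The product is a cyclopropane, whose three-membered ring consists of C1, C6 and the methylene carbon. In it C1 bears a methyl and a hydroxyl group, and C6 an amino group and the new hydroxyl group made of O3 and the former H1; both are stereocentres. The two barriers are taken from the minimum at the reactant end of the path; one level serves throughout, B3LYP-D3(BJ)/def2-SVP in the gas phase, for geometries and harmonic frequencies too; in this class one molecule passes through the saddle point. No vibration is ever at rest; what all of them keep at absolute zero is the zero-point energy, and its change enters the barrier. For this step the calculation gives 85.5 kcal/mol in electronic energy and 82.4 kcal/mol with zero-point energy: its correction is -3.1 kcal/mol. 96 steps counted for the class: a median correction of -3.5 kcal/mol, four in five between -4.5 kcal/mol and -2.6 kcal/mol; this step's correction lies inside that range. An estimate for a further step of the class: its electronic barrier with 3.5 kcal/mol taken off, give or take 1.0 kcal/mol; at least four counted steps in five bear that out. Tried on this step: 85.5 kcal/mol with 3.5 kcal/mol taken off comes to 82.0 kcal/mol; the calculation gives 82.4 kcal/mol: 0.4 kcal/mol off, inside the margin.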